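In `COC(OC)[C:8]1=[CH:3][CH2:4][N:2]1C(C)=O>>COC(OC)/[C:8]([CH:3]=[CH2:4])=[N:2]\C(C)=O`, an acetyl group sits on N2 and a dimethoxymethyl group on C8, while C3 carries one hydrogen and C4 two. The reactant as drawn holds a four-membered ring made of N2, C8, C3 and C4. Both groups stay where they are across the arrow, and no atom enters or leaves, so the two sides are isomers. The step drawn here, read from left to right, is a ring opening of N-acyl-2-azetines to N-acyl-1-azadienes. Reading the two sides against each other, N2-C4 breaks, and the drawing shows no bond forming between atoms that were apart. C8-C3 drops to a single bond. N2-C8 rises to a double bond, and C3-C4 rises to a double bond.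

The saddle point and the minima on both sides were optimised at B3LYP-D3(BJ)/def2-SVP in the gas phase. Every other level discussed here is a single point on those geometries. What is at issue is how far the numbers differ from level to level for this one saddle point; which level is right stays open. How high is the barrier at the geometry's own level? What does each single point give for that barrier and for the energy between the two ends of the step?

Unless something else is named, an energy here is an electronic energy at B3LYP-D3(BJ)/def2-SVP in the gas phase and a barrier is counted from the reactant at its lowest located minimum. For the climb from the four-membered ring to the saddle point, the calculation gives a barrier of 33.9 kcal/mol at B3LYP-D3(BJ)/def2-SVP in the gas phase, in electronic energy, above the reactant at its lowest located minimum. Between the two ends of the step it has a reaction energy of -12.2 kcal/mol at B3LYP-D3(BJ)/def2-SVP in the gas phase, in electronic energy, between the reactant and the product, each at its lowest located minimum.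

The first single point, B3LYP/def2-SVP, keeps the basis set of the geometry's own level. Here the saddle point stands at a barrier of 34.9 kcal/mol at B3LYP/def2-SVP//B3LYP-D3(BJ)/def2-SVP in the gas phase, in electronic energy, above the reactant at its lowest located minimum. The two ends of the step are separated by a reaction energy of -10.6 kcal/mol at B3LYP/def2-SVP//B3LYP-D3(BJ)/def2-SVP in the gas phase, in electronic energy, between the reactant and the product, each at its lowest located minimum. Going from B3LYP-D3(BJ)/def2-SVP to B3LYP/def2-SVP//B3LYP-D3(BJ)/def2-SVP, in electronic energy in the gas phase, moves the barrier, counted from the reactant at its lowest located minimum, by 1.0 kcal/mol: the two values count as about the same.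

The next single point, B3LYP-D3(BJ)/6-31G(d), keeps the functional of the geometry's own level and replaces the basis set. For the saddle point it yields a barrier of 32.0 kcal/mol at B3LYP-D3(BJ)/6-31G(d)//B3LYP-D3(BJ)/def2-SVP in the gas phase, in electronic energy, above the reactant at its lowest located minimum. For the two ends of the step it yields a reaction energy of -13.5 kcal/mol at B3LYP-D3(BJ)/6-31G(d)//B3LYP-D3(BJ)/def2-SVP in the gas phase, in electronic energy, between the reactant and the product, each at its lowest located minimum. Going from B3LYP-D3(BJ)/def2-SVP to B3LYP-D3(BJ)/6-31G(d)//B3LYP-D3(BJ)/def2-SVP, in electronic energy in the gas phase, lowers the barrier, counted from the reactant at its lowest located minimum, by 1.9 kcal/mol.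

The last single point differs from the geometry's own level in functional and in basis set alike. The saddle point now comes out with a barrier of 38.7 kcal/mol at ωB97X-D/def2-TZVP//B3LYP-D3(BJ)/def2-SVP in the gas phase, in electronic energy, above the reactant at its lowest located minimum. Its two ends come out with a reaction energy of -8.5 kcal/mol at ωB97X-D/def2-TZVP//B3LYP-D3(BJ)/def2-SVP in the gas phase, in electronic energy, between the reactant and the product, each at its lowest located minimum. Going from B3LYP-D3(BJ)/def2-SVP to ωB97X-D/def2-TZVP//B3LYP-D3(BJ)/def2-SVP, in electronic energy in the gas phase, raises the barrier, counted from the reactant at its lowest located minimum, by 4.8 kcal/mol.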